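`C[C@@H:7]([CH:3]=O)[CH2:5]O`

Note to self on the four-membered ring at the saddle point: the reacting atoms H5, C3, C7 and C5 close into a ring of four atoms there, and every bond that changes lies in it. The starting molecule is `C[C@@H:7]([CH:3]=O)[CH2:5]O`. C7 carries a methyl group, the aldehyde carbon C3 and the carbinol carbon C5, and H5 is one of the hydrogens on C5. Written out, the step is `C[C@@H:7]([CH:3]=O)[CH2:5]O>>C/[CH:7]=[CH:5]/O.O=[CH2:3]`.

Reading the bonds off the drawing: C7-C3 breaks, which frees the aldehyde carbon from the chain. C5-H5 breaks, and C3-H5 forms, so the hydrogen crosses the ring from C5 to C3. C7-C5 rises to a double bond. What leaves is formaldehyde, `C=O`, and what stays is the enol `C/C=C/O`.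

The saddle point and the minima on either side were optimised at B3LYP-D3(BJ)/def2-SVP in the gas phase; every other level here is a single point on those structures. Convention for these notes: unless something else is named, an energy here is an electronic energy at B3LYP-D3(BJ)/def2-SVP in the gas phase, and a barrier is counted from the minimum at the reactant end of the path.

Questions to keep in view. How high is the climb at the geometry's own level? How much does the number move at each of the two other levels, and in which direction? What does the step cost from one end of the path to the other?

For the climb, with the saddle point and the minima on both sides kept as optimised at B3LYP-D3(BJ)/def2-SVP, the barrier in electronic energy above the minimum at the reactant end of the path in the gas phase comes to 65.9 kcal/mol at B3LYP-D3(BJ)/def2-SVP, 69.4 kcal/mol at M06-2X/def2-TZVP and 69.6 kcal/mol at ωB97M-V/def2-TZVP. Then the shifts, one level after another: going from B3LYP-D3(BJ)/def2-SVP to M06-2X/def2-TZVP//B3LYP-D3(BJ)/def2-SVP, in electronic energy in the gas phase, raises the barrier, counted from the minimum at the reactant end of the path, by 3.5 kcal/mol. For the next level, going from B3LYP-D3(BJ)/def2-SVP to ωB97M-V/def2-TZVP//B3LYP-D3(BJ)/def2-SVP, in electronic energy in the gas phase, raises the barrier, counted from the minimum at the reactant end of the path, by 3.7 kcal/mol.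

Now the two ends of the path. The geometry's own level yields a reaction energy in electronic energy between the minima at the two ends of the path at B3LYP-D3(BJ)/def2-SVP in the gas phase that comes to 22.8 kcal/mol. Next in line stands a reaction energy in electronic energy between the minima at the two ends of the path at M06-2X/def2-TZVP//B3LYP-D3(BJ)/def2-SVP in the gas phase that comes to 23.4 kcal/mol. The remaining single points lead to a reaction energy in electronic energy between the minima at the two ends of the path at ωB97M-V/def2-TZVP//B3LYP-D3(BJ)/def2-SVP in the gas phase that comes to 24.1 kcal/mol.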